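Which bonds change in the step `N#CC[N:4]=[N+:2]=[N-:3].c1ccc([C:1]#[CH:9])nc1>>N#CC[n:4]1[n:2][n:3][c:1](-c2ccccn2)[cH:9]1`, and how high is its barrier? As drawn, from left to right, this step is a 1,3-dipolar cycloaddition of an azide to an alkyne. The bonds to be made are N4-C9 and N3-C1, and no bond breaks. N4-N2 and N2-N3, drawn as double bonds in the azide, and C9-C1, drawn as a triple bond in the alkyne, all stay in place as bonds of the product, with their order going down. The azide is a chain of three nitrogen atoms. N4 is the end that carries the substituent, a methylene group whose carbon bears the cyano group. N2 is the middle nitrogen, drawn with a formal positive charge. N3 is the open end, drawn with a formal negative charge and bonded to no atom beyond N2. The cyano group and the methylene group stand outside the list of changing bonds. The alkyne partner is a pyridine ring with an ethynyl group on the ring carbon next to the ring nitrogen. C1 is the alkyne carbon attached to that ring carbon, and C9 is the open end of the alkyne, bearing one hydrogen. The two ends of the azide thus meet the two ends of the alkyne: N4 pairs with C9, and N3 pairs with C1. The product holds a new five-membered ring, a triazole, drawn with no formal charge. In it C9 stands between N4 and C1 and keeps its hydrogen, N4 bears the cyanomethyl substituent, C1 bears the pyridine ring, and N2 and N3 carry no substituent. Geometries from B3LYP-D3(BJ)/def2-SVP; on them electronic energies in the gas phase, barriers from the separated molecules. At B3LYP-D3(BJ)/def2-SVP this step's barrier is 13.7 kcal/mol, at ωB97M-V/def2-TZVP 19.0 kcal/mol: a move by +5.3 kcal/mol. Among the 131 steps of its class computed alike the median move is +5.8 kcal/mol; between +5.1 kcal/mol and +6.7 kcal/mol lie eight of ten: this step lies inside that span. The barrier at B3LYP-D3(BJ)/def2-SVP with the class's median added came within 0.9 kcal/mol of the barrier at ωB97M-V/def2-TZVP in eight of ten or more of these steps: allow for as much on a next step of the class. On this step itself 13.7 kcal/mol with the median added gives 19.5 kcal/mol, 0.5 kcal/mol from the 19.0 kcal/mol at ωB97M-V/def2-TZVP: within that allowance; without the median added the miss is 5.3 kcal/mol; this step is itself among the 131 steps counted.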